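`CC(C)C[C@H:9]([C:1]#[CH:2])[O:7][S:3]C`

At the transition state the reacting atoms form a ring of five, C2, C1, C9, O7 and S3, and the reaction as drawn shows what each of them does: `CC(C)C[C@H:9]([C:1]#[CH:2])[O:7][S:3]C>>CC(C)C[CH:9]=[C:1]=[CH:2][S@@:3](C)=[O:7]`. Read the left side atom by atom. C9 carries O7, O7 carries S3, and S3 carries a methyl group. C9 also holds the alkyne carbons C1 and C2 and an isobutyl chain. On the right, C2-S3 forms and C9-O7 breaks. C1-C9 rises to a double bond, and O7-S3 rises to a double bond. C2-C1, a triple bond on the left, is drawn double on the right. So sulfur ends up on the terminal carbon of the old alkyne, with its oxygen still attached. The step drawn here, read from left to right, is a [2,3]-sigmatropic rearrangement of a propargylic sulfenate to an allenyl sulfoxide.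

A chemist planning around this step wants one number for it, and has to ask which one. How high does the saddle point stand above the reactant? Does that height move once vibrations and heat come in? From which minimum does the count begin? Where does the step end up?

Unless the sentence names something else, read every energy as electronic energy at ωB97M-V/def2-TZVP on geometries from B3LYP-D3(BJ)/def2-SVP in the gas phase and every barrier as measured from the reactant at its lowest located minimum. The count opens with the bare electronic energy, where the calculation finds a barrier that comes to 23.8 kcal/mol in electronic energy above the reactant at its lowest located minimum at ωB97M-V/def2-TZVP//B3LYP-D3(BJ)/def2-SVP in the gas phase. The zero-point term comes next, and with it the step shows a barrier that comes to 22.5 kcal/mol in electronic energy with zero-point energy above the reactant at its lowest located minimum at ωB97M-V/def2-TZVP//B3LYP-D3(BJ)/def2-SVP in the gas phase. Going from electronic energy to electronic energy with zero-point energy at B3LYP-D3(BJ)/def2-SVP in the gas phase lowers the barrier, counted from the reactant at its lowest located minimum, by 1.3 kcal/mol. The enthalpy brings a barrier that comes to 22.1 kcal/mol in enthalpy above the reactant at its lowest located minimum at ωB97M-V/def2-TZVP//B3LYP-D3(BJ)/def2-SVP in the gas phase. Going from electronic energy to enthalpy at B3LYP-D3(BJ)/def2-SVP in the gas phase lowers the barrier, counted from the reactant at its lowest located minimum, by 1.7 kcal/mol.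

The activation term that enters the rate of a step is the gap between the transition state and the reactant once heat and disorder are both counted. The harmonic treatment yields a barrier that comes to 23.8 kcal/mol in free energy (harmonic, 1 atm) above the reactant at its lowest located minimum at ωB97M-V/def2-TZVP//B3LYP-D3(BJ)/def2-SVP in the gas phase. Going from electronic energy to free energy (harmonic, 1 atm) at B3LYP-D3(BJ)/def2-SVP in the gas phase moves the barrier, counted from the reactant at its lowest located minimum, by 0.0 kcal/mol: the two values count as about the same. Handling the low modes after Grimme brings a barrier that comes to 23.2 kcal/mol in free energy (low modes after Grimme, 1 atm) above the reactant at its lowest located minimum at ωB97M-V/def2-TZVP//B3LYP-D3(BJ)/def2-SVP in the gas phase. Going from electronic energy to free energy (low modes after Grimme, 1 atm) at B3LYP-D3(BJ)/def2-SVP in the gas phase moves the barrier, counted from the reactant at its lowest located minimum, by 0.6 kcal/mol: the two values count as about the same. The standard state is the last setting to change. The harmonic treatment then carries a barrier that comes to 23.8 kcal/mol in free energy (harmonic, 1 M) above the reactant at its lowest located minimum at ωB97M-V/def2-TZVP//B3LYP-D3(BJ)/def2-SVP in the gas phase, and the Grimme treatment carries a barrier that comes to 23.2 kcal/mol in free energy (low modes after Grimme, 1 M) above the reactant at its lowest located minimum at ωB97M-V/def2-TZVP//B3LYP-D3(BJ)/def2-SVP in the gas phase.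

That leaves the starting point of the count. The reactant has its lowest minimum, and the path has a minimum at its reactant end, and each can serve as a zero. Counted from the minimum at the end of the path, the step has a barrier that comes to 21.2 kcal/mol in electronic energy above the minimum at the reactant end of the path at ωB97M-V/def2-TZVP//B3LYP-D3(BJ)/def2-SVP in the gas phase.

And where does the step lead? The calculation finds a 4.2 kcal/mol reaction energy in electronic energy between the minima at the two ends of the path at B3LYP-D3(BJ)/def2-SVP in the gas phase. The step has a -4.9 kcal/mol reaction energy in electronic energy between the minima at the two ends of the path at ωB97M-V/def2-TZVP//B3LYP-D3(BJ)/def2-SVP in the gas phase.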